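`CN(C)C(=O)[C:7]1=[C:2](Cl)[CH2:8][N:1]=[N:4][CH2:3]1`

The ring of the reactant has six atoms. A dimethylamide group sits on C7 and a chlorine atom on C2, and these two ring carbons are joined by a double bond. C8 is a methylene carbon between C2 and N1, and C3 is a methylene carbon between C7 and N4. The step as drawn runs `CN(C)C(=O)[C:7]1=[C:2](Cl)[CH2:8][N:1]=[N:4][CH2:3]1>>CN(C)C(=O)[C:7]([C:2](Cl)=[CH2:8])=[CH2:3].[N:1]#[N:4]`. The step drawn here, read from left to right, is a retro-Diels-Alder loss of dinitrogen from a 3,6-dihydropyridazine to a diene.

Which bonds change? C8-N1 and C3-N4 break. C8-C2 and C7-C3 rise to double bonds, C2-C7 drops to a single bond, and N4-N1 rises to a triple bond.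

Where do the structures of this step come from? The saddle point and the minima on both sides were optimised at B3LYP-D3(BJ)/def2-SVP in the gas phase, and each further level is a single point on those geometries. Three questions are open: how high is the barrier at each level, what is the reaction energy at each level, and how far does each level lie from the geometry's own?

Start with the barrier at the geometry's own level. Unless something else is named, an energy here is an electronic energy at B3LYP-D3(BJ)/def2-SVP in the gas phase, and a barrier is counted from the reactant at its lowest located minimum. The calculation gives the step an 11.3 kcal/mol barrier in electronic energy above the reactant at its lowest located minimum at B3LYP-D3(BJ)/def2-SVP in the gas phase.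

What do the single points give for this saddle point? The first yields an 11.2 kcal/mol barrier in electronic energy above the reactant at its lowest located minimum at B3LYP/6-31G(d)//B3LYP-D3(BJ)/def2-SVP in the gas phase. Next comes a 12.0 kcal/mol barrier in electronic energy above the reactant at its lowest located minimum at B3LYP/def2-SVP//B3LYP-D3(BJ)/def2-SVP in the gas phase. The third arrives at a 15.7 kcal/mol barrier in electronic energy above the reactant at its lowest located minimum at PBE0-D3(BJ)/def2-SVP//B3LYP-D3(BJ)/def2-SVP in the gas phase. The last yields a 15.0 kcal/mol barrier in electronic energy above the reactant at its lowest located minimum at ωB97X-D/def2-TZVP//B3LYP-D3(BJ)/def2-SVP in the gas phase.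

Now the two sides of the step. The geometry's own level yields a reaction energy in electronic energy between the separate, relaxed molecules of the two sides at B3LYP-D3(BJ)/def2-SVP in the gas phase that comes to -29.0 kcal/mol. The first two single points yield a reaction energy in electronic energy between the separate, relaxed molecules of the two sides at B3LYP/6-31G(d)//B3LYP-D3(BJ)/def2-SVP in the gas phase that comes to -31.5 kcal/mol and a reaction energy in electronic energy between the separate, relaxed molecules of the two sides at B3LYP/def2-SVP//B3LYP-D3(BJ)/def2-SVP in the gas phase that comes to -32.7 kcal/mol. The remaining two yield a reaction energy in electronic energy between the separate, relaxed molecules of the two sides at PBE0-D3(BJ)/def2-SVP//B3LYP-D3(BJ)/def2-SVP in the gas phase that comes to -21.0 kcal/mol and a reaction energy in electronic energy between the separate, relaxed molecules of the two sides at ωB97X-D/def2-TZVP//B3LYP-D3(BJ)/def2-SVP in the gas phase that comes to -33.3 kcal/mol.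

How far does each level lie from the geometry's own? Going from B3LYP-D3(BJ)/def2-SVP to B3LYP/6-31G(d)//B3LYP-D3(BJ)/def2-SVP, in electronic energy in the gas phase, moves the barrier, counted from the reactant at its lowest located minimum, by 0.2 kcal/mol, which counts as about the same.

What does the dispersion term contribute to this barrier? At B3LYP-D3(BJ)/def2-SVP, in electronic energy, the D3(BJ) dispersion term moves the barrier, counted from the reactant at its lowest located minimum, by 0.7 kcal/mol, which counts as about the same.

And the two remaining levels? Going from B3LYP-D3(BJ)/def2-SVP to PBE0-D3(BJ)/def2-SVP//B3LYP-D3(BJ)/def2-SVP, in electronic energy in the gas phase, raises the barrier, counted from the reactant at its lowest located minimum, by 4.4 kcal/mol. Finally, going from B3LYP-D3(BJ)/def2-SVP to ωB97X-D/def2-TZVP//B3LYP-D3(BJ)/def2-SVP, in electronic energy in the gas phase, raises the barrier, counted from the reactant at its lowest located minimum, by 3.7 kcal/mol.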